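The drawing `C[c:11]1[n:4][n:7][cH:6][n:2][n:10]1.CC(C)[C:9](C)=[CH2:3]>>CC(C)[C@@:9]1(C)[C@H:6]2[N:7]=[N:4][C@:11](C)([N:10]=[N:2]2)[CH2:3]1` puts a methyl group on C11 and a hydrogen on C6 of a six-membered ring of two carbons and four nitrogens. These two ring carbons stand opposite each other, with two nitrogens between them on either side. In the alkene, C9 carries a methyl group and an isopropyl group, and C3 is a methylene end with two hydrogens.

C11-C3 and C6-C9 form in this step. The methylene end joins the ring carbon that bears the methyl group, and C9 joins the ring carbon that bears the hydrogen.

The step drawn here, read from left to right, is a Diels-Alder reaction of an azine with an alkene.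

How high is the saddle point between these partners, and how many numbers can that one height be quoted as?

Before any height can be named, a convention is needed: unless something else is named, an energy here is an electronic energy at ωB97M-V/def2-TZVP on geometries from B3LYP-D3(BJ)/def2-SVP in the gas phase, and a barrier is counted from the separated molecules. On that footing the step has a barrier of 15.1 kcal/mol in electronic energy above the separated molecules at ωB97M-V/def2-TZVP//B3LYP-D3(BJ)/def2-SVP in the gas phase.

What happens once vibration enters? Zero-point energy is the vibrational energy that a molecule keeps even at absolute zero. With that term included, the calculation arrives at a barrier of 17.3 kcal/mol in electronic energy with zero-point energy above the separated molecules at ωB97M-V/def2-TZVP//B3LYP-D3(BJ)/def2-SVP in the gas phase.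

Next in line is enthalpy, which brings a barrier of 16.1 kcal/mol in enthalpy above the separated molecules at ωB97M-V/def2-TZVP//B3LYP-D3(BJ)/def2-SVP in the gas phase.

And free energy? The harmonic treatment comes to a barrier of 32.2 kcal/mol in free energy (harmonic, 1 atm) above the separated molecules at ωB97M-V/def2-TZVP//B3LYP-D3(BJ)/def2-SVP in the gas phase. Treating the low modes after Grimme leads to a barrier of 32.0 kcal/mol in free energy (low modes after Grimme, 1 atm) above the separated molecules at ωB97M-V/def2-TZVP//B3LYP-D3(BJ)/def2-SVP in the gas phase. The standard state is the last term on this road. Changing it brings a barrier of 30.4 kcal/mol in free energy (harmonic, 1 M) above the separated molecules at ωB97M-V/def2-TZVP//B3LYP-D3(BJ)/def2-SVP in the gas phase for the harmonic treatment and a barrier of 30.2 kcal/mol in free energy (low modes after Grimme, 1 M) above the separated molecules at ωB97M-V/def2-TZVP//B3LYP-D3(BJ)/def2-SVP in the gas phase for the Grimme treatment.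

From where is the count taken? The two partners also form a complex at the reactant end of the path, and that minimum is a zero of its own. That zero gives the step a barrier of 20.7 kcal/mol in electronic energy above the complex of the two partners at ωB97M-V/def2-TZVP//B3LYP-D3(BJ)/def2-SVP in the gas phase. The matching free energy comes to a barrier of 24.4 kcal/mol in free energy (low modes after Grimme, 1 M) above the complex of the two partners at ωB97M-V/def2-TZVP//B3LYP-D3(BJ)/def2-SVP in the gas phase.

How far apart do the two zeros lie? Counted from the complex of the two partners the barrier in electronic energy at B3LYP-D3(BJ)/def2-SVP in the gas phase is 7.7 kcal/mol higher than counted from the separated molecules. Keep basis-set superposition in mind: with a double-zeta basis, partners that sit close use each other's basis functions, so the complex and the saddle point both come out a few kcal/mol too low relative to the separated molecules.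

Where does the step lead? The step has a reaction energy in electronic energy between the minima at the two ends of the path at B3LYP-D3(BJ)/def2-SVP in the gas phase that comes to -11.1 kcal/mol. It has a reaction energy in electronic energy between the minima at the two ends of the path at ωB97M-V/def2-TZVP//B3LYP-D3(BJ)/def2-SVP in the gas phase that comes to -16.5 kcal/mol.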